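`C[c:5]1c(=O)o[cH:6][cH:8][cH:1]1.CO[C:3]#[C:7]C>>CO[C:3]1=[C:7](C)[C@@H:6]2OC(=O)[C@@:5]1(C)[CH:1]=[CH:8]2`

`O=c1o[cH:6][cH:8][cH:1][c:5]1C(F)(F)F.CO[C:3]#[C:7]C>>CO[C:3]1=[C:7](C)[C@@H:6]2OC(=O)[C@@:5]1(C(F)(F)F)[CH:1]=[CH:8]2`

One class holds both reactions shown: taken from left to right as drawn, either one is a Diels-Alder reaction of a 2-pyrone with an alkyne.

Both reactions share the same alkyne partner and the same ring skeleton in the other partner. Each left-hand side consists of two separate molecules: a six-membered ring holding one oxygen atom and a carbonyl group, and an alkyne. The alkyne carries a methoxy group on C3 and a methyl group on C7. Each right-hand side is a single bicyclic lactone. Two bonds form in each reaction: C5-C3 and C6-C7. As drawn on the left, C5-C1 and C8-C6 are double bonds and C1-C8 is a single bond. On the right, C5-C1 drops to a single bond, C8-C6 drops to a single bond, and C1-C8 rises to a double bond. C3-C7 drops from a triple to a double bond. C5 and C6 are now the two bridgeheads, joined by three bridges: C3-C7, C1-C8, and the ester link through the carbonyl carbon and the ring oxygen. The one group changed from one member to the other stands on C5: the methyl member has a methyl group there, the trifluoromethyl member a trifluoromethyl group. C5 is an atom whose bonds change, and the group sits directly on it on both sides: on the left on a ring carbon between C1 and the carbonyl carbon, on the right on a bridgehead that also holds the new bond to C3.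

A difference of 1.0 kcal/mol or less is too close to call; above that, the lower reaction energy is the more negative or less positive one; only the level changes; the reaction energies stay electronic and in the gas phase; right-hand side less left-hand side, taken between the separate, relaxed molecules of the two sides: that is either member's reaction energy; at neither level is a structure relaxed again: reactants and products stand as optimised at B3LYP-D3(BJ)/def2-SVP. The reaction energies at B3LYP/def2-SVP are -29.3 kcal/mol (the methyl member) and -30.9 kcal/mol (the trifluoromethyl member); the two differ by 1.6 kcal/mol, with the trifluoromethyl member the lower. At B3LYP-D3(BJ)/def2-SVP the methyl member shows a reaction energy of -39.9 kcal/mol, the trifluoromethyl member one of -41.8 kcal/mol, so that the trifluoromethyl member lies 1.9 kcal/mol lower. The difference, the trifluoromethyl member's reaction energy less the methyl member's, is what a formal exchange would cost or give: the trifluoromethyl member's reaction forwards together with the methyl member's backwards. As the level changes, the methyl member's reaction energy shifts by -10.6 kcal/mol, the trifluoromethyl member's by -10.9 kcal/mol; with its sign, the difference is -1.6 kcal/mol before and -1.9 kcal/mol after the change, 0.3 kcal/mol apart. For 550 counted pairs from 320 reactions of the class, a pair's difference changes by a median of 1.2 kcal/mol, against 8.9 kcal/mol for a reaction energy alone, both as sizes; in eight pairs out of ten the change is 2.3 kcal/mol or less; ranking is possible at B3LYP/def2-SVP for 433 pairs: at B3LYP-D3(BJ)/def2-SVP the ranking comes out the same in 377, opposite in 4, too close to call in 52; the pairs counted for the class include this pair. On a further pair from this class, the difference at B3LYP/def2-SVP serves as the estimate at B3LYP-D3(BJ)/def2-SVP, to within 2.3 kcal/mol eight times out of ten; of the 433 ranked pairs the ranking survives in 377; single reaction energies are shifted at least twice as much, 8.9 kcal/mol against 1.2 kcal/mol in the median; whether either level is right in itself, these counts do not say. This pair: a change of 0.3 kcal/mol in the difference, within the 2.3 kcal/mol that covers eight pairs in ten; the ranking is the same both times: the trifluoromethyl member lies lower at B3LYP/def2-SVP and at B3LYP-D3(BJ)/def2-SVP.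

How often such an estimate holds was counted on some computed cases of the class; for further cases it may hold less often.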